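The bonds to make and break come straight off the board, from `CC[C:6]1=[CH:2][C@H:8]([SiH3:7])[CH:5]=[CH:1]1>>CC[C:6]1=[CH:1][C@@H:5]([SiH3:7])[CH:8]=[CH:2]1`: Si7-C5 forms and Si7-C8 breaks. The ring has five carbons as drawn. C8 carries the silyl group and a hydrogen, C6 carries the ethyl group, and C5 is a direct neighbour of C8 in the ring. On the left, the double bonds are C6-C2 and C5-C1; on the right, they are C1-C6 and C8-C2. So C8-C2 and C1-C6 each rise to a double bond, while C5-C1 and C6-C2 each drop to a single bond. As drawn, from left to right, this step is a [1,5]-sigmatropic shift of a silyl group around a cyclopentadiene ring. Strip away the atom labels and we have `CCC1=C[C@H]([SiH3])C=C1` going to `CCC1=C[C@@H]([SiH3])C=C1`: the same connectivity, with the opposite sense at the ring carbon that bears silicon, so the two sides are mirror images.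

We have one set of geometries to work with: the saddle point and the minima on both sides are optimised at B3LYP-D3(BJ)/def2-SVP, and every other level is a single point on those structures. Three questions stand open. How high is the barrier for the silyl group to pass from C8 to C5? How far does that number differ from level to level on these geometries? And what reaction energy does each level assign to this pair of mirror images? What follows is electronic energy at B3LYP-D3(BJ)/def2-SVP in the gas phase wherever nothing else is named, with each barrier counted from the reactant at its lowest located minimum.

We take the three other levels in turn, and the shifts come before the barriers themselves. The level that changes the basis set alone stands at the head of our list. Going from B3LYP-D3(BJ)/def2-SVP to B3LYP-D3(BJ)/6-31G(d)//B3LYP-D3(BJ)/def2-SVP, in electronic energy in the gas phase, moves the barrier, counted from the reactant at its lowest located minimum, by 0.0 kcal/mol, which counts as about the same. Two levels remain, each with a functional of its own. Going from B3LYP-D3(BJ)/def2-SVP to ωB97M-V/def2-TZVP//B3LYP-D3(BJ)/def2-SVP, in electronic energy in the gas phase, lowers the barrier, counted from the reactant at its lowest located minimum, by 1.2 kcal/mol. Going from B3LYP-D3(BJ)/def2-SVP to ωB97X-D/def2-TZVP//B3LYP-D3(BJ)/def2-SVP, in electronic energy in the gas phase, moves the barrier, counted from the reactant at its lowest located minimum, by 0.4 kcal/mol, which counts as about the same.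

Now the barriers, in that same order, with the geometry's own level at the head. For the passage of silicon from C8 to C5, the calculation gives a barrier of 14.6 kcal/mol in electronic energy above the reactant at its lowest located minimum at B3LYP-D3(BJ)/def2-SVP in the gas phase. Next on the board stands a barrier of 14.6 kcal/mol in electronic energy above the reactant at its lowest located minimum at B3LYP-D3(BJ)/6-31G(d)//B3LYP-D3(BJ)/def2-SVP in the gas phase. Then we write down a barrier of 13.3 kcal/mol in electronic energy above the reactant at its lowest located minimum at ωB97M-V/def2-TZVP//B3LYP-D3(BJ)/def2-SVP in the gas phase. The last line carries a barrier of 14.2 kcal/mol in electronic energy above the reactant at its lowest located minimum at ωB97X-D/def2-TZVP//B3LYP-D3(BJ)/def2-SVP in the gas phase.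

Now the reaction energies, again in that order. The step carries a 0.0 kcal/mol reaction energy in electronic energy between the separate, relaxed molecules of the two sides at B3LYP-D3(BJ)/def2-SVP in the gas phase. Beneath it we write a 0.0 kcal/mol reaction energy in electronic energy between the separate, relaxed molecules of the two sides at B3LYP-D3(BJ)/6-31G(d)//B3LYP-D3(BJ)/def2-SVP in the gas phase. Then comes a 0.0 kcal/mol reaction energy in electronic energy between the separate, relaxed molecules of the two sides at ωB97M-V/def2-TZVP//B3LYP-D3(BJ)/def2-SVP in the gas phase. The final entry is a 0.1 kcal/mol reaction energy in electronic energy between the separate, relaxed molecules of the two sides at ωB97X-D/def2-TZVP//B3LYP-D3(BJ)/def2-SVP in the gas phase.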